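`[H]/N=[CH:2]/C(N)=[N:1]/O`

Question: how does H2 travel from C2 to N1 in `[H]/N=[CH:2]/C(N)=[N:1]/O`, and what does the journey cost?

Start at the reactant end, where every bond is still as drawn. The molecule is `[H]/N=[CH:2]/C(N)=[N:1]/O`. C2 is an imine carbon: it is doubly bonded to a nitrogen that bears one hydrogen, it carries H2, and it is singly bonded to the neighbouring carbon. That neighbouring carbon holds an amino group and is doubly bonded to N1, which in turn carries a hydroxyl group. N1 has no hydrogen of its own at this end. The product is `N=C=C(N)NO`, with labels `N=[C:2]=C(N)[NH:1]O`. In it N1 holds the former H2 as well as its hydroxyl group and is singly bonded to the central carbon, while C2 has no hydrogen and is drawn with two double bonds, one to its nitrogen and one to the central carbon. The whole step is `[H]/N=[CH:2]/C(N)=[N:1]/O>>N=[C:2]=C(N)[NH:1]O`.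

Two bonds to hydrogen change. C2-H2 breaks. N1-H2 forms. The hydrogen passes between two atoms that are separated by one carbon, and nothing else leaves or enters the molecule.

Three things are open. How are the loss of one bond and the making of the other timed against each other? Where on the path is the transition state? How high is the barrier?

Two conventions are needed to follow the path. On the energies, barriers are counted from the minimum at the reactant end of the path; unless something else is named they are given in electronic energy, in the gas phase, at B3LYP-D3(BJ)/def2-SVP. On the bonding, the bond orders are of Wiberg's kind, in the IAO basis.

Now walk along the path and keep the eye on H2, on its distance to the carbon it leaves and to the nitrogen it approaches. On the way up, at 23% of the stretch of the path in which the bonds change the electronic energy at B3LYP-D3(BJ)/def2-SVP in the gas phase is 46.6 kcal/mol above the minimum at the reactant end of the path, with N1-H2 at 1.56 Å (bond order 0.16), C2-H2 at 1.32 Å (0.72).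

The next thing to settle is the position of the top. According to the calculation, the transition state lies at 51% of the stretch of the path in which the bonds change. The hydrogen is held there from both sides: at 51% of the stretch of the path in which the bonds change the electronic energy at B3LYP-D3(BJ)/def2-SVP in the gas phase is 66.4 kcal/mol above the minimum at the reactant end of the path, with N1-H2 at 1.21 Å (bond order 0.53), C2-H2 at 1.67 Å (0.33).

What about the timing of the two events? The computed bond orders show that along the path C2-H2 and N1-H2 change together.

With the top located, the cost can be stated. The path's own level yields a barrier in electronic energy above the minimum at the reactant end of the path at B3LYP-D3(BJ)/def2-SVP in the gas phase that comes to 66.4 kcal/mol. A single-point energy on the same geometries gives a barrier in electronic energy above the minimum at the reactant end of the path at ωB97M-V/def2-TZVP//B3LYP-D3(BJ)/def2-SVP in the gas phase that comes to 67.8 kcal/mol.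

What remains is the far side of the path, where the question is how H2 stands toward N1 and toward C2 once the transfer is over, and where the energy has settled. Close to the product end, at 99% of the stretch of the path in which the bonds change the electronic energy at B3LYP-D3(BJ)/def2-SVP in the gas phase is 59.8 kcal/mol above the minimum at the reactant end of the path, with N1-H2 at 1.04 Å (bond order 0.79), C2-H2 at 2.15 Å (0.08).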